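Two bonds have to break in `CCC(=O)[C:7]1=[CH:5][CH:1]=[CH:6][CH2:2][S:3](=O)(=O)[CH2:4]1>>CCC(=O)[C:7](/[CH:5]=[CH:1]\[CH:6]=[CH2:2])=[CH2:4].O=[S:3]=O`, C2-S3 and C4-S3, and no new bond between heavy atoms is drawn as forming. S3 carries two oxygen atoms and stands in a seven-membered ring between C2 and C4, and C7 bears the ketone side chain. Once both ring bonds to S3 are gone, the ring is open and S3 leaves with its two oxygen atoms as sulfur dioxide. In the drawn product, C2-C6 rises to a double bond, C1-C5 rises to a double bond and C7-C4 rises to a double bond, while C6-C1 drops to a single bond and C5-C7 drops to a single bond. As drawn, from left to right, this step is a cheletropic loss of sulfur dioxide from a 2,7-dihydrothiepine 1,1-dioxide to a hexa-1,3,5-triene whose middle double bond is cis along the chain.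

This discussion stays with one saddle point. Its geometry and those of the minima on both sides were optimised at B3LYP-D3(BJ)/def2-SVP, and each of the other levels taken up here is a single point on those geometries. How high does the saddle point stand above the reactant? What reaction energy belongs to the step? And how far do these two numbers differ from one level to the next?

Throughout, energies are given in electronic energy at B3LYP-D3(BJ)/def2-SVP in the gas phase, unless something else is named, and a barrier is counted from the reactant at its lowest located minimum. The climb to the saddle point comes to a 20.5 kcal/mol barrier in electronic energy above the reactant at its lowest located minimum at B3LYP-D3(BJ)/def2-SVP in the gas phase. For the whole step the calculation has a reaction energy of 17.7 kcal/mol in electronic energy between the separate, relaxed molecules of the two sides at B3LYP-D3(BJ)/def2-SVP in the gas phase.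

The first single point keeps the basis set of the geometry's own level and leaves out the dispersion term. Here the climb comes to a 19.0 kcal/mol barrier in electronic energy above the reactant at its lowest located minimum at B3LYP/def2-SVP//B3LYP-D3(BJ)/def2-SVP in the gas phase, and the step has a reaction energy of 7.7 kcal/mol in electronic energy between the separate, relaxed molecules of the two sides at B3LYP/def2-SVP//B3LYP-D3(BJ)/def2-SVP in the gas phase. Set against B3LYP-D3(BJ)/def2-SVP, B3LYP/def2-SVP//B3LYP-D3(BJ)/def2-SVP lowers the barrier, counted from the reactant at its lowest located minimum, by 1.5 kcal/mol, both in electronic energy in the gas phase.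

The next single point changes the basis set alone. What does that change give for this saddle point? The calculation arrives at a 25.3 kcal/mol barrier in electronic energy above the reactant at its lowest located minimum at B3LYP-D3(BJ)/def2-TZVP//B3LYP-D3(BJ)/def2-SVP in the gas phase, and the step has a reaction energy of 19.8 kcal/mol in electronic energy between the separate, relaxed molecules of the two sides at B3LYP-D3(BJ)/def2-TZVP//B3LYP-D3(BJ)/def2-SVP in the gas phase. Set against B3LYP-D3(BJ)/def2-SVP, B3LYP-D3(BJ)/def2-TZVP//B3LYP-D3(BJ)/def2-SVP raises the barrier, counted from the reactant at its lowest located minimum, by 4.8 kcal/mol, both in electronic energy in the gas phase.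

Two other levels differ from the geometry's own level in both functional and basis set. The one of them gives a 30.9 kcal/mol barrier in electronic energy above the reactant at its lowest located minimum at M06-2X/6-311+G(d,p)//B3LYP-D3(BJ)/def2-SVP in the gas phase, and its value for the step is a reaction energy of 21.1 kcal/mol in electronic energy between the separate, relaxed molecules of the two sides at M06-2X/6-311+G(d,p)//B3LYP-D3(BJ)/def2-SVP in the gas phase. Set against B3LYP-D3(BJ)/def2-SVP, M06-2X/6-311+G(d,p)//B3LYP-D3(BJ)/def2-SVP raises the barrier, counted from the reactant at its lowest located minimum, by 10.4 kcal/mol, both in electronic energy in the gas phase.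

The remaining level gives a 36.0 kcal/mol barrier in electronic energy above the reactant at its lowest located minimum at ωB97X-D/def2-TZVP//B3LYP-D3(BJ)/def2-SVP in the gas phase, and its value for the step is a reaction energy of 22.9 kcal/mol in electronic energy between the separate, relaxed molecules of the two sides at ωB97X-D/def2-TZVP//B3LYP-D3(BJ)/def2-SVP in the gas phase. Set against B3LYP-D3(BJ)/def2-SVP, ωB97X-D/def2-TZVP//B3LYP-D3(BJ)/def2-SVP raises the barrier, counted from the reactant at its lowest located minimum, by 15.5 kcal/mol, both in electronic energy in the gas phase.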